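`CO/[C:2](=[CH:7]/C)[O:6][B:5](C)C.C[CH:3]=[O:8]`

I start with what is drawn. C2 carries a methoxy group and the oxygen O6. O6 carries the boron B5, and B5 carries two methyl groups. C2 is double-bonded to C7, and C7 bears one methyl group and one hydrogen. The other molecule is an aldehyde: C3 bears one methyl group and one hydrogen and is double-bonded to O8. Here is the step as drawn: `CO/[C:2](=[CH:7]/C)[O:6][B:5](C)C.C[CH:3]=[O:8]>>CO[C:2]([C@@H:7](C)[C@H:3](C)[O:8][B:5](C)C)=[O:6]`. The step drawn here, read from left to right, is an aldol addition of a boron enolate to an aldehyde over a ring of six in which boron passes from the enolate's oxygen to the aldehyde's. I commit to the bookkeeping now. C7-C3 forms. B5-O8 forms. O6-B5 breaks. That makes two bonds made and one lost.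

How high is the climb? I take the blind forecast as my starting guide. The forecaster reasoned that the aldehyde could coordinate boron first. It reasoned that bond making and bond breaking should be well synchronized. The forecaster inferred a barrier above the separated molecules from those two points. And how far down should the step go? The forecaster reasoned that a carbon-carbon double bond and a carbonyl would give way to a carbon-carbon single bond and a stronger ester carbonyl. It expected the new boron-oxygen bond to be at least as strong as the old one. It concluded that the step should run downhill.

Time for energies, and I fix the convention: what follows is electronic energy at ωB97M-V/def2-TZVP on geometries from B3LYP-D3(BJ)/def2-SVP in the gas phase wherever nothing else is named, with each barrier counted from the separated molecules. The transition state holds its ring of six reacting atoms in a chair. The climb comes out as a 6.6 kcal/mol barrier in electronic energy above the separated molecules at ωB97M-V/def2-TZVP//B3LYP-D3(BJ)/def2-SVP in the gas phase. The blind forecast of 9.0 kcal/mol for the barrier in electronic energy above the separated molecules at ωB97M-V/def2-TZVP//B3LYP-D3(BJ)/def2-SVP in the gas phase lies 2.4 kcal/mol over the calculated value.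

That is the bare electronic number, and I now walk through the kinds of energy. Zero-point energy turns it into an 8.0 kcal/mol barrier in electronic energy with zero-point energy above the separated molecules at ωB97M-V/def2-TZVP//B3LYP-D3(BJ)/def2-SVP in the gas phase. Enthalpy gives a 7.4 kcal/mol barrier in enthalpy above the separated molecules at ωB97M-V/def2-TZVP//B3LYP-D3(BJ)/def2-SVP in the gas phase. The free energy of activation is the gap in Gibbs free energy between the saddle point and the starting state, the quantity on which a rate depends. The harmonic treatment gives a 21.3 kcal/mol barrier in free energy (harmonic, 1 atm) above the separated molecules at ωB97M-V/def2-TZVP//B3LYP-D3(BJ)/def2-SVP in the gas phase. Treating the low modes after Grimme gives a 21.1 kcal/mol barrier in free energy (low modes after Grimme, 1 atm) above the separated molecules at ωB97M-V/def2-TZVP//B3LYP-D3(BJ)/def2-SVP in the gas phase. Moving that count to the other standard state gives a 19.2 kcal/mol barrier in free energy (low modes after Grimme, 1 M) above the separated molecules at ωB97M-V/def2-TZVP//B3LYP-D3(BJ)/def2-SVP in the gas phase.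

Now the zero of the count. Everything so far started from the separated molecules. There is a second place to start. The climb from that second zero is a 9.6 kcal/mol barrier in electronic energy above the complex of the two partners at ωB97M-V/def2-TZVP//B3LYP-D3(BJ)/def2-SVP in the gas phase. My final free-energy treatment gives an 11.4 kcal/mol barrier in free energy (low modes after Grimme, 1 M) above the complex of the two partners at ωB97M-V/def2-TZVP//B3LYP-D3(BJ)/def2-SVP in the gas phase.

One question remains: where does the step lead? The path closes on a reaction energy in electronic energy between the minima at the two ends of the path at ωB97M-V/def2-TZVP//B3LYP-D3(BJ)/def2-SVP in the gas phase that comes to -36.3 kcal/mol. The geometry method alone gives a reaction energy in electronic energy between the minima at the two ends of the path at B3LYP-D3(BJ)/def2-SVP in the gas phase that comes to -35.0 kcal/mol. The separate molecules give a reaction energy in electronic energy between the separate, relaxed molecules of the two sides at ωB97M-V/def2-TZVP//B3LYP-D3(BJ)/def2-SVP in the gas phase that comes to -44.3 kcal/mol. The blind forecast of -28.0 kcal/mol for the reaction energy in electronic energy between the separate, relaxed molecules of the two sides at ωB97M-V/def2-TZVP//B3LYP-D3(BJ)/def2-SVP in the gas phase lies 16.3 kcal/mol over the calculated value.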